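I start with the drawing: `C[N:8]([Cl:3])[B-:7]1([c:9]2ccccc2)OCCO1>>C[N:8]([B:7]1OCCO1)[c:9]1ccccc1.[Cl-:3]`. The step drawn here, read from left to right, is a shift of carbon from boron to nitrogen with loss of chloride.

At first sight the forecaster thought of the negatively charged boron as the engine of the whole step. I keep that thought on hold and check what is drawn. B7 carries a formal negative charge. Its partners are N8, the phenyl carbon C9 and the two ring oxygens. N8 carries a methyl group and Cl3 besides. On the right, B7 has no formal charge. N8 now holds C9, the methyl group and B7. Cl3 stands alone as chloride. The methyl group stays on N8, and the two oxygens stay on B7. So three bonds change: C9-N8 forms, C9-B7 breaks, N8-Cl3 breaks. I fix that list and move on.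

I follow the forecaster toward the barrier. It reasoned that the borate should be a strong driver of the migration. The forecaster argued that the nitrogen-chlorine bond would be intrinsically weak. It expected the phenyl group to steady the bridging geometry with its pi system. The forecaster reasoned that the polar continuum should ease the departure of chloride. It concluded that these features should lower the barrier, and it guessed one definite value.

Then I follow it to the transition state. The forecaster reasoned that a strongly downhill step should hold back the new carbon-nitrogen bond. It expected the leaving chlorine to be well stretched all the same. The forecaster concluded that the transition state as a whole would be central. It guessed one distance for C9-N8 and one for N8-Cl3.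

Now I turn to the calculation. I take the nitrogen-chlorine bond to begin with. The path opens with an N8-Cl3 distance of 1.82 Å at the reactant end of the path. Then comes an N8-Cl3 distance of 2.39 Å at the transition state. The forecast of 2.25 Å for N8-Cl3 turned out 0.14 Å too short, which counts as a hit.

Now the bond being made. Its end point is a C9-N8 distance of 1.41 Å at the product end of the path. Then I step back along the path to a C9-N8 distance of 2.19 Å at the transition state. The forecast of 2.10 Å for C9-N8 turned out 0.09 Å too short, which counts as a hit.

One bond remains. For C9-B7 I have a C9-B7 distance of 1.64 Å at the reactant end of the path and then a C9-B7 distance of 1.73 Å at the transition state.

Distances are one measure, and I want a second. The charges are IAO charges and the bond orders are of Wiberg's kind, in the IAO basis, at B3LYP-D3(BJ)/ma-def2-SVP (with p functions on hydrogen). The calculation has C9-N8 with a bond order of 0.26 at the transition state, C9-B7 with a bond order of 0.64 and N8-Cl3 with a bond order of 0.39.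

How far has each bond come? C9-N8 has covered 22% of the way to its product bond order. For the bond to boron, C9-B7 has covered 26% of the way to its product bond order. For the bond to chlorine, N8-Cl3 has covered 58% of the way to its product bond order. On average the three forming and breaking bonds stand at 35% of their change in bond order, and I note a synchronicity of 0.69 at the transition state. The blind forecast that the transition state would be central does not hold: this is an early transition state.

I rank the bond to chlorine next. N8-Cl3 is further along than C9-N8 at the transition state, and at the transition state, N8-Cl3 is further along than C9-B7. Along the path N8-Cl3 changes before C9-N8.

What does the motion across the saddle look like? The path has a single stage, and the calculation finds a single imaginary frequency of 364i cm-1. N8-Cl3 makes up 52% of the stretching of the three forming and breaking bonds in the imaginary mode, while C9-N8 makes up 40% of the stretching of the three forming and breaking bonds in the imaginary mode.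

I pair each charge with its starting value. Chlorine comes with a charge of -0.13 e on Cl3 at the reactant end of the path, then a charge of -0.64 e on Cl3 at the transition state. The next pair is a charge of -0.35 e on N8 at the reactant end of the path and a charge of -0.22 e on N8 at the transition state.

Only now do I need energies. Unless the sentence names something else, read every energy as electronic energy at PBE0-D3(BJ)/def2-TZVP on geometries from B3LYP-D3(BJ)/ma-def2-SVP (with p functions on hydrogen) in a conductor-like polarizable continuum model of tetrahydrofuran and every barrier as measured from the minimum at the reactant end of the path; the geometries were optimised in that medium too. The whole step comes out at a reaction energy of -67.6 kcal/mol between the minima at the two ends of the path, in electronic energy at PBE0-D3(BJ)/def2-TZVP//B3LYP-D3(BJ)/ma-def2-SVP (with p functions on hydrogen) in a conductor-like polarizable continuum model of tetrahydrofuran. The climb itself is a 17.1 kcal/mol barrier above the minimum at the reactant end of the path, in electronic energy at PBE0-D3(BJ)/def2-TZVP//B3LYP-D3(BJ)/ma-def2-SVP (with p functions on hydrogen) in a conductor-like polarizable continuum model of tetrahydrofuran. The blind forecast of 15.0 kcal/mol for the barrier in electronic energy above the minimum at the reactant end of the path at PBE0-D3(BJ)/def2-TZVP//B3LYP-D3(BJ)/ma-def2-SVP (with p functions on hydrogen) in a conductor-like polarizable continuum model of tetrahydrofuran turned out 2.1 kcal/mol too low.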